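Two new bonds have to be made in `O=[C:9]=[C:4](Cl)Cl.C[C:3]#[C:1]C1CCCC1>>C[C:3]1=[C:1](C2CCCC2)[C:9](=O)[C:4]1(Cl)Cl`: C4-C3 and C9-C1. Neither partner falls apart. C4-C9 drops to a single bond, and the triple bond C1-C3 drops to a double bond. C9 is the carbonyl carbon of the ketene and C4 carries the two chlorines. In the alkyne, C3 carries the methyl group and C1 carries the cyclopentyl ring. The drawn product has a four-membered ring with the ketone inside it.

The step drawn here, read from left to right, is a [2+2] cycloaddition of a ketene with an alkyne to a cyclobutenone.

A chemist planning this reaction wants one number for the barrier, but which one? How far does it move with the kind of energy? What happens with another method on the same geometries, and what happens with a solvent around the molecules?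

Unless something else is named, an energy here is an electronic energy at ωB97M-V/def2-TZVP on geometries from B3LYP-D3(BJ)/def2-SVP in the gas phase and a barrier is counted from the separated molecules. The calculation gives a barrier of 10.1 kcal/mol at ωB97M-V/def2-TZVP//B3LYP-D3(BJ)/def2-SVP in the gas phase, in electronic energy, above the separated molecules.

Zero-point energy comes next, with a barrier of 10.6 kcal/mol at ωB97M-V/def2-TZVP//B3LYP-D3(BJ)/def2-SVP in the gas phase, in electronic energy with zero-point energy, above the separated molecules. Enthalpy stands at a barrier of 10.1 kcal/mol at ωB97M-V/def2-TZVP//B3LYP-D3(BJ)/def2-SVP in the gas phase, in enthalpy, above the separated molecules. Free energy, taken in the harmonic treatment, brings a barrier of 25.0 kcal/mol at ωB97M-V/def2-TZVP//B3LYP-D3(BJ)/def2-SVP in the gas phase, in free energy (harmonic, 1 atm), above the separated molecules. Handling the low modes after Grimme gives a barrier of 25.0 kcal/mol at ωB97M-V/def2-TZVP//B3LYP-D3(BJ)/def2-SVP in the gas phase, in free energy (low modes after Grimme, 1 atm), above the separated molecules.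

The standard state is the fixed concentration of each dissolved molecule to which a free energy is referred, where a gas-phase value starts from a fixed pressure. On that footing the harmonic treatment has a barrier of 23.1 kcal/mol at ωB97M-V/def2-TZVP//B3LYP-D3(BJ)/def2-SVP in the gas phase, in free energy (harmonic, 1 M), above the separated molecules. The low modes after Grimme have a barrier of 23.1 kcal/mol at ωB97M-V/def2-TZVP//B3LYP-D3(BJ)/def2-SVP in the gas phase, in free energy (low modes after Grimme, 1 M), above the separated molecules.

Now keep the structures and swap the method. On the geometries optimised at B3LYP-D3(BJ)/def2-SVP, the saddle point's and those of the minima on both sides, the barrier in electronic energy above the separated molecules in the gas phase comes to 3.4 kcal/mol at B3LYP-D3(BJ)/def2-SVP, 11.9 kcal/mol at B3LYP/6-31G(d), 2.1 kcal/mol at B3LYP-D3(BJ)/6-31G(d), 10.6 kcal/mol at ωB97X-D/def2-TZVP and 10.1 kcal/mol at ωB97M-V/def2-TZVP. Three of those values can be set against the level that made the geometries. First, from B3LYP-D3(BJ)/def2-SVP to B3LYP/6-31G(d)//B3LYP-D3(BJ)/def2-SVP the barrier, counted from the separated molecules, rises by 8.5 kcal/mol; both barriers are in electronic energy in the gas phase. Next, from B3LYP-D3(BJ)/def2-SVP to B3LYP-D3(BJ)/6-31G(d)//B3LYP-D3(BJ)/def2-SVP the barrier, counted from the separated molecules, falls by 1.3 kcal/mol; both barriers are in electronic energy in the gas phase. Then, from B3LYP-D3(BJ)/def2-SVP to ωB97X-D/def2-TZVP//B3LYP-D3(BJ)/def2-SVP the barrier, counted from the separated molecules, rises by 7.2 kcal/mol; both barriers are in electronic energy in the gas phase.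

Last comes the solvent, treated as a continuum around the molecules. For toluene, the barrier, counted from the separated molecules, falls by 2.1 kcal/mol on the way from the gas phase into a conductor-like polarizable continuum model of toluene, at B3LYP-D3(BJ)/def2-SVP, in electronic energy. With the second toluene model, the barrier, counted from the separated molecules, falls by 1.3 kcal/mol on the way from the gas phase into the SMD (solvation model based on density) continuum model of toluene, at B3LYP-D3(BJ)/def2-SVP, in electronic energy. For acetonitrile, the barrier, counted from the separated molecules, falls by 4.1 kcal/mol on the way from the gas phase into a conductor-like polarizable continuum model of acetonitrile, at B3LYP-D3(BJ)/def2-SVP, in electronic energy. With the second acetonitrile model, the barrier, counted from the separated molecules, falls by 3.7 kcal/mol on the way from the gas phase into the SMD (solvation model based on density) continuum model of acetonitrile, at B3LYP-D3(BJ)/def2-SVP, in electronic energy.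

Where does the step lead? The path closes with a -53.4 kcal/mol reaction energy at B3LYP-D3(BJ)/def2-SVP in the gas phase, in electronic energy, between the minima at the two ends of the path. It ends with a -53.8 kcal/mol reaction energy at ωB97M-V/def2-TZVP//B3LYP-D3(BJ)/def2-SVP in the gas phase, in electronic energy, between the minima at the two ends of the path.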